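`CC[C:7](C)=[N+:6]=[N-:3].NC(=O)[CH:1]=[CH2:5]`

The bonds change within a ring of five atoms: C7, N6 and N3 of the diazo compound and C1 and C5 of the alkene. The first partner is `CC[C:7](C)=[N+:6]=[N-:3]`, in which C7 carries an ethyl and a methyl group and is drawn with a double bond to N6, the nitrogen with the formal positive charge; N3, at the end of the chain, has the formal negative charge. The second partner is `NC(=O)[CH:1]=[CH2:5]`, an amide whose carbonyl carbon is attached to C1, while C5 is the unsubstituted methylene end. The product `CC[C@@:7]1(C)[N:6]=[N:3][C@H:1](C(N)=O)[CH2:5]1` is a five-membered ring without formal charges.

Reading the two drawings against each other gives the list of changes. C7-C5 forms, and N3-C1 forms. C7-N6 drops to a single bond, and C5-C1 drops to a single bond as well. The substituted carbon of the diazo compound thus joins the methylene end of the alkene, and the terminal nitrogen joins the carbon that bears the amide group. At the saddle point, the amide carbonyl group is s-cis to the C5-C1 double bond.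

The drawings leave several things open. How high is the barrier? Where on the path does the transition state lie? How far has each new bond come at a given point? Does the path hold an intermediate?

Two conventions are needed for the answers. For the energies, barriers are counted from the complex of the two partners; unless something else is named they are given in electronic energy, in the gas phase, at B3LYP-D3(BJ)/def2-SVP. For the electronic quantities, the charges are IAO charges and the bond orders are of Wiberg's kind, in the IAO basis.

The path is followed from the reactant end, and the quantities to watch are the two distances across the gap between the partners. On the way up to the saddle point, at 25% of the stretch of the path in which the bonds change the electronic energy at B3LYP-D3(BJ)/def2-SVP in the gas phase is 7.6 kcal/mol above the complex of the two partners, with C7-C5 at 2.32 Å (bond order 0.23), N3-C1 at 2.53 Å (0.13). The next thing to locate is the top itself: the transition state lies at 35% of the stretch of the path in which the bonds change. In terms of bond change, judged by how far the bond changes have come, the transition state is early. The climb comes out as an 8.7 kcal/mol barrier in electronic energy above the complex of the two partners at B3LYP-D3(BJ)/def2-SVP in the gas phase. A single-point energy on the same geometries yields a 9.8 kcal/mol barrier in electronic energy above the complex of the two partners at ωB97M-V/def2-TZVP//B3LYP-D3(BJ)/def2-SVP in the gas phase.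

Beyond the top, the question is where each new bond reaches the middle of its change. For the carbon-carbon contact, C7-C5 is half changed at 43% of the stretch of the path in which the bonds change. For the nitrogen-carbon contact, N3-C1 is half changed at 59% of that stretch. As to an intermediate, the path has a single stage.

What remains is the product end, where the ring of the drawn product can be compared with the distances and bond orders along the two new links. There, at 97% of the stretch of the path in which the bonds change the electronic energy at B3LYP-D3(BJ)/def2-SVP in the gas phase is 25.0 kcal/mol below the complex of the two partners, with C7-C5 at 1.57 Å (bond order 0.95), N3-C1 at 1.66 Å (0.86).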